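`[H]/[N:7]=[CH:6]/[C:2](N)=O`

C2-N7 has to be made and C2-C6 broken in `[H]/[N:7]=[CH:6]/[C:2](N)=O>>[H]/[C-:6]=[NH+:7]/[C:2](N)=O`. A class here gathers steps in which the same bonds change; in this step a carbon-nitrogen bond forms and a carbon-carbon bond breaks; its fellow members are steps that start from one molecule, from two public data sets, recomputed here. For the class it counts which bonds change and which of them share an atom, nothing else in the molecule; no member has more than 10 non-hydrogen atoms.

Start with the reactant, a small open chain of five non-hydrogen atoms: a primary amide joined through its carbonyl carbon to an imine. C2 is that carbonyl carbon, carrying a double-bonded oxygen and an amino group, with its remaining bond running to C6. C6 is the imine carbon: one hydrogen on it, a double bond to N7. N7 carries one hydrogen. No atom of the reactant bears a formal charge. Note for later: C2 and N7 are both neighbours of C6 here, at the two ends of a three-atom chain with C6 in the middle, and C2 is the atom shared by the two bonds that change. In the product C2-N7 is the new bond, and the chain of heavy atoms runs C2, N7, C6 with N7 in the middle. N7 now bears C2, a hydrogen, the double bond to C6 and a formal positive charge. C6 is a terminal carbon now, with a hydrogen and a formal negative charge.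

Gas phase, electronic energies, barriers from the minimum at the reactant end of the path; the geometries come from B3LYP-D3(BJ)/def2-SVP. This step's barrier reads 76.2 kcal/mol at M06-2X/def2-TZVP and 76.7 kcal/mol at ωB97M-V/def2-TZVP, a move by +0.5 kcal/mol. In its class, 297 steps computed alike, the same change comes to -0.6 kcal/mol in the median and to between -1.4 kcal/mol and +2.3 kcal/mol in eight of ten: this step lies inside that span. Here the allowance outweighs the class's median move, -0.6 kcal/mol; the barrier at ωB97M-V/def2-TZVP of a next step computed alike is estimated by its barrier at M06-2X/def2-TZVP with the class's median added, give or take 2.9 kcal/mol: the sum lay that near in eight of ten or more of the steps counted. On this step itself the barrier at M06-2X/def2-TZVP lies 0.5 kcal/mol from the one at ωB97M-V/def2-TZVP; the median added brings it to 75.6 kcal/mol, 1.1 kcal/mol away: within the allowance; here the barrier at M06-2X/def2-TZVP taken as it is lies nearer than the sum. This step is one of the 297 steps counted.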